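`C[C:2]1=[C:5](c2ccoc2)[CH2:1][S:6](=O)(=O)[CH2:4]1>>C[C:2]([C:5](c1ccoc1)=[CH2:1])=[CH2:4].O=[S:6]=O`

`C[C:2]1=[C:5](F)[CH2:1][S:6](=O)(=O)[CH2:4]1>>C[C:2]([C:5](F)=[CH2:1])=[CH2:4].O=[S:6]=O`

As drawn, from left to right, either reaction is a cheletropic loss of sulfur dioxide from a 3-sulfolene to a diene.

Both reactions start from the same skeleton: a five-membered ring of C1, S6, C4, C2 and C5. S6 carries two oxygen atoms and is bonded to the two methylene carbons C1 and C4, while C2 and C5 are joined by the ring's double bond. C2 carries a methyl group in both molecules. In each reaction the bonds C1-S6 and C4-S6 break, and S6 leaves with its two oxygen atoms as sulfur dioxide. As drawn, no two atoms that were unconnected in the ring become bonded. Within the four-carbon chain that remains, C1-C5 rises to a double bond, C2-C4 rises to a double bond, and C5-C2 drops to a single bond. The organic product is an open-chain diene with C1 and C4 as its methylene ends. The one group that is changed sits on C5: the 3-furyl member carries the 3-furyl group there, and the fluoro member carries a fluorine atom. C5 has no bond to S6; it stands next to C1, whose bond to S6 breaks, and its own bonds to C1 and C2 change order. The group stays on C5 in the diene.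

One set of geometries, from B3LYP-D3(BJ)/def2-SVP, serves both kinds of energy, and the harmonic frequencies come from there too; two barriers that lie 1.0 kcal/mol or less apart count as too close to call; the two barriers have the same kind of zero: the reactant at its lowest located minimum; all barriers here come from one level, B3LYP-D3(BJ)/def2-SVP, in the gas phase; a free energy here means 298.15 K and an ideal gas at 1 atm for every molecule.

For the 3-furyl member the barrier in electronic energy is 21.8 kcal/mol, for the fluoro member it is 20.0 kcal/mol; the gap is 1.8 kcal/mol, and the lower barrier is the fluoro member's.

In free energy the calculation gives 19.6 kcal/mol for the 3-furyl member and 16.3 kcal/mol for the fluoro member: the two lie 3.3 kcal/mol apart, and the fluoro member has the lower barrier.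

Going from electronic energy to free energy, the barrier of the 3-furyl member moves by -2.2 kcal/mol, that of the fluoro member by -3.7 kcal/mol; with its sign, as the fluoro member's barrier less the 3-furyl member's, the gap reads -1.8 kcal/mol and then -3.3 kcal/mol: a move of 1.5 kcal/mol.

For the 397 pairs counted in this class, which 293 reactions make up, a gap moves by 0.4 kcal/mol in the median where a barrier moves by 2.5 kcal/mol (sizes alone), and by 1.2 kcal/mol or less in eight pairs of ten; 225 of the pairs have a gap that is called in electronic energy: in free energy the order is kept in 179 of these, turned round in none and too close to call in 46; the count takes in this pair too.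

With a further pair of the class in view, the gap in electronic energy stands for the gap in free energy, give or take 1.2 kcal/mol in eight cases of ten; a barrier by itself moves by 2.5 kcal/mol in the median, at least twice as far as a gap (0.4 kcal/mol); how true the harmonic treatment is lies outside these numbers.

This pair's gap moves by 1.5 kcal/mol, beyond the allowance of 1.2 kcal/mol; the pair's order holds: the fluoro member has the lower barrier in electronic energy and in free energy.

How often such an estimate holds was counted on some computed cases of the class; for further cases it may hold less often.

Outside that comparison, on the same geometries, the more reliable ωB97M-V/def2-TZVP gives electronic barriers of 36.1 kcal/mol for the 3-furyl member and 33.9 kcal/mol for the fluoro member.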